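On seeing the structures, the forecaster thought at once of the carbonyl group in the ring. The step as drawn is `CCOC(=O)[C:6]1=[CH:3][CH2:1][C:7](=[O:5])[C@H:4]1C>>CCOC(=O)/[C:6]([CH:3]=[CH2:1])=[CH:4]/C.[C-:7]#[O+:5]`. The step drawn here, read from left to right, is a cheletropic loss of carbon monoxide from a cyclic ketone to a diene.

For anyone who makes molecules, the left side is easy to read. The ketone sits in a five-membered ring. Going round it, C7 carries the ketone oxygen O5, C1 is a methylene end joined to C7, C3 and C6 share the ring double bond, C6 bears the ester group, and C4 bears a methyl group and is joined to both C6 and C7. What has to happen can be read straight off the drawing. C1-C7 breaks and C4-C7 breaks, so C7 leaves with O5 as carbon monoxide. In the same step C1-C3 rises to a double bond, C6-C4 rises to a double bond, and C3-C6 drops to a single bond. The other product is an open diene, with the ester group on C6 and the methyl group on C4.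

The forecaster reasoned that the new C6-C4 double bond would be conjugated with the ester group. It reasoned that the more substituted end at C4 would tolerate early loosening. The forecaster expected C4-C7 to be somewhat longer than C1-C7 at the transition state. Both bonds should be stretched past a normal single bond at that point. The forecaster argued that the driving force would come from the triple bond of carbon monoxide and from the conjugated diene. It reasoned that the ring carbons would have to rehybridize before that gain arrived, and that this would set the barrier. The ester group and the methyl group should lower that barrier. The transition state should sit midway between ring and open diene.

Now the optimised structure. The saddle point carries a single imaginary frequency of 483i cm-1, and the path runs in one stage. The ketone starts out with C1-C7 measuring 1.54 Å at the reactant end of the path and C4-C7 measuring 1.54 Å. On the methylene side the saddle point has C1-C7 measuring 2.35 Å at the transition state. The forecast of 2.15 Å for C1-C7 came out 0.20 Å too short. On the methyl side the optimised geometry has C4-C7 measuring 1.98 Å. The forecast of 2.25 Å for C4-C7 came out 0.27 Å too long. Side by side, C4-C7 at the transition state, 1.98 Å, is shorter than C1-C7, 2.35 Å. The motion over the saddle point involves both ring bonds: C1-C7 makes up 27% of the stretching of the two breaking bonds in the imaginary mode, and C4-C7 makes up 73% of the stretching of the two breaking bonds in the imaginary mode.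

Next comes how far each bond has changed, and the charges are IAO charges and the bond orders are of Wiberg's kind, in the IAO basis, at B3LYP-D3(BJ)/def2-SVP. The two ring bonds to the carbonyl carbon stand at a C1-C7 bond order of 0.29 at the transition state and a C4-C7 bond order of 0.48. Put as progress, C1-C7 has made 70% of its change in bond order, and C4-C7 has made 50% of its change in bond order. The two breaking bonds have made 60% of their change in bond order on average. The blind forecast that the transition state would be central does not hold: the saddle point is late. C1-C7 is further along than C4-C7 at the transition state. The new diene can be seen in the frame, with a C1-C3 bond order of 1.53 at the transition state, a C6-C4 bond order of 1.29 and a C3-C6 bond order of 1.33. The departing carbon monoxide shows a C7-O5 bond order of 2.27. The carbon that leaves goes from a charge of 0.39 e on C7 at the reactant end of the path to a charge of 0.22 e on C7 at the transition state.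

That leaves the energy. Energies are given in electronic energy at ωB97M-V/def2-TZVP//B3LYP-D3(BJ)/def2-SVP in the gas phase, unless something else is named, and a barrier is counted from the reactant at its lowest located minimum. The calculation arrives at a reaction energy in electronic energy between the separate, relaxed molecules of the two sides at ωB97M-V/def2-TZVP//B3LYP-D3(BJ)/def2-SVP in the gas phase that comes to 27.6 kcal/mol. The climb to the saddle point comes out as a 56.9 kcal/mol barrier in electronic energy above the reactant at its lowest located minimum at ωB97M-V/def2-TZVP//B3LYP-D3(BJ)/def2-SVP in the gas phase. The blind forecast of 44.0 kcal/mol for the barrier in electronic energy above the reactant at its lowest located minimum at ωB97M-V/def2-TZVP//B3LYP-D3(BJ)/def2-SVP in the gas phase came out 12.9 kcal/mol too low.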